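`Cc1c([C:9](C)=[O:1])nnc2ccnn12.[FeH2:4]<-1<-2(<-[NH:8](CC[P:3]1(C(C)C)C(C)C)CC[P:7]2(C(C)C)C(C)C)<-[C-]#[O+]`

The organic partner is a methyl ketone: its carbonyl carbon C9 carries O1 and a methyl group and is bound to a six-membered ring, which also bears a second methyl group and shares an edge with a five-membered ring, both rings containing nitrogen atoms. This partner meets an iron complex in the following step: `Cc1c([C:9](C)=[O:1])nnc2ccnn12.[FeH2:4]<-1<-2(<-[NH:8](CC[P:3]1(C(C)C)C(C)C)CC[P:7]2(C(C)C)C(C)C)<-[C-]#[O+]>>Cc1c([C@@H:9](C)[O-:1])nnc2ccnn12.[FeH+:4]<-1<-2(<-[C-]#[O+])<-[NH:8](CC[P:3]2(C(C)C)C(C)C)CC[P:7]1(C(C)C)C(C)C`. What happens here is the shift of a hydride from a pincer complex of iron to a carbonyl group, as far as the ion pair. The ligands on Fe4 at the start include carbon monoxide and an amine pincer with two diisopropylphosphino arms. Beside these, Fe4 holds H4a and H4b, two-carbon chains link N8 to P3 and P7, and N8 carries H8. Both geometries and energies stem from OrbMol v2, a neural network potential. As drawn, C9-H4b forms while Fe4-H4b breaks. In the final drawing C9 bears O1, the former H4b, the methyl group and the ring, with a negative charge on O1 and a positive charge on Fe4, while H4a and H8 stay where they began.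

The drawing leaves several matters open. Do the partners begin apart or together? Which spin state do the three points take? How far has H4b travelled at the top of the barrier? Does H8 on N8 reach O1? Does H4b lose all contact with Fe4 in the final form?

The starting form comes first. The two molecules form one complex at the start. All three points were computed with paired spins, as a singlet. No bond lengths are given for the start and the end, as too few were checked.

The moving hydrogen is read next. At the top of the barrier C9-H4b comes to 1.65 Å, and Fe4-H4b measures 1.69 Å at the top of the barrier. On the side of the amine, at the top of the barrier O1···H8 stands at 2.02 Å, and N8-H8 is 1.02 Å at the top of the barrier. O1-C9 is 1.25 Å at the top of the barrier. The remaining bonds to the metal complete this geometry. Fe4-H4a measures 1.52 Å at the top of the barrier. Fe4-N8 is 2.07 Å at the top of the barrier. Fe4-P3 is 2.22 Å at the top of the barrier, and at the top of the barrier Fe4-P7 reads 2.20 Å.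

The final form answers the last two questions. The step ends at an ion pair, in which O1 is held by H8 on N8. At the end H4b still bridges to Fe4, although the drawing gives no bond. This is a single step of the cycle, from a complex treated as formed. Zero-point energy is left out of the electronic energies, and a hydrogen moves in this step. OrbMol v2 imitates ωB97M-V/def2-TZVPD; a small network trained at that level on like steps corrected the electronic energies. The energies of the step remain to be read. Barriers count from the first minimum, in gas-phase electronic energy. Carrying H4b from Fe4 to C9 takes a barrier that comes to 9.4 kcal/mol. Just one starting conformer and arrangement of the partners was followed. Counted from the start, the final form is 3.0 kcal/mol higher. That leaves 6.4 kcal/mol for the reverse step.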